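The bonds that have to be made and broken in `C[CH2:9][CH2:3][O:1][CH:4]=[O:6]>>C[CH:9]=[CH2:3].[O:1]=[CH:4][OH:6]` are these: H9-O6 forms, while H9-C9 and C3-O1 break. Start with the ester, `C[CH2:9][CH2:3][O:1][CH:4]=[O:6]`. A chain of three carbons hangs on O1. C3 is the methylene end bonded to O1, and C9 is the next carbon along, carrying the methyl group and two hydrogens. H9 is the hydrogen on C9 that has to travel. On the other side of O1 stands the formyl carbon C4, with O6 as its carbonyl oxygen.

Now walk along the atoms that take part: H9, C9, C3, O1, C4, O6. H9 and O6 stand at the two ends of that run, and the new bond H9-O6 joins them. At the transition state these reacting atoms form a ring of six atoms.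

The remaining bonds are bookkeeping. C9-C3 rises to a double bond. O1-C4 rises to a double bond and C4-O6 drops to a single bond, so the carbonyl changes places: O1 ends up as the carbonyl oxygen, and O6 ends up as the hydroxyl oxygen bearing the former H9. One ester molecule comes apart into two products with no reagent added: the alkene `C=CC` and the acid `O=CO`. All six bond changes belong to the same step. How high is the pass for that step?

Energies are electronic, at B3LYP-D3(BJ)/def2-SVP; the barrier is counted from the minimum at the reactant end of the path; each number in a solvent rests on single points at the gas-phase geometries and is set against the gas phase; 0.5 kcal/mol or less counts as about the same. For this step the calculation finds a barrier of 49.8 kcal/mol in the gas phase. The conductor-like model lowers the barrier by 0.6 kcal/mol in acetonitrile and lowers it by 0.4 kcal/mol in toluene: the second counts as about the same as in the gas phase. SMD lowers the barrier by 0.3 kcal/mol in acetonitrile and lowers it by 0.1 kcal/mol in toluene: both count as about the same as in the gas phase. The methyl group on C9 is carried along unchanged into `[CH2:3]=[CH:9]C`. For each solvent the two continuum models, the conductor-like one and SMD, give barriers within 0.5 kcal/mol of each other. Charges are IAO charges. The named atoms are the methylene carbon C3, the chain carbon C9 with its hydrogen H9, the ester oxygen O1, the formyl carbon C4 and the carbonyl oxygen O6, and the bonds that change at them are H9-O6, H9-C9, C3-O1, C9-C3, O1-C4 and C4-O6. Signs aside, the named atoms bear 0.36 e more charge at the transition state than at the reactant end of the path. Take 100 steps computed alike whose named atoms bear over 0.10 e more charge, signs aside, at the transition state: acetonitrile in the conductor-like model lowers the barrier in 64 of them, leaves it about the same in 20 and raises it in 16; this step is among the 64 with the lower barrier; in SMD acetonitrile leaves this step's barrier about the same.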